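Start with what is drawn: `C[B:4](C)[O:5][CH:9]=[CH2:3].C[CH:8]=[O:1]>>C[B:4](C)[O:1][C@H:8](C)[CH2:3][CH:9]=[O:5]`. On the left, B4 carries two methyl groups and is bonded to O5, and O5 sits on the vinyl carbon C9, whose neighbour C3 is the methylene end. C8 is the aldehyde carbon, doubly bonded to O1, and it bears a methyl group. The second reaction, `C[B:4](C)[O:5][CH:9]=[CH2:3].[CH2:8]=[O:1]>>C[B:4](C)[O:1][CH2:8][CH2:3][CH:9]=[O:5]`, has a hydrogen in that place and differs in nothing else. The varied group thus sits on an atom that gains a bond. C3-C8 forms, B4-O1 forms and O5-B4 breaks. At the transition state the reacting atoms form a ring of six atoms, a chair in both members.

What should a methyl group on C8 do? The forecaster reasoned that it would make C8 a weaker acceptor for C3. It also expected the methyl group to pass near the groups on boron as the ring closes. The forecaster judged that these two effects would add up. From the structures the hydrogen member should then have the lower barrier, and the forecaster guessed a size for that gap.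

Energies are given in electronic energy at ωB97M-V/def2-TZVP//B3LYP-D3(BJ)/def2-SVP in the gas phase, unless something else is named, and a barrier is counted from the separated molecules. The blind forecast that the hydrogen member would have the lower barrier holds: the barrier in electronic energy above the separated molecules at ωB97M-V/def2-TZVP//B3LYP-D3(BJ)/def2-SVP in the gas phase for the hydrogen member, 2.1 kcal/mol, is lower than that for the methyl member, 3.3 kcal/mol. As to the size of the gap, the blind forecast of 2.5 kcal/mol for the gap by which the hydrogen member would lie below the other, both barriers taken in electronic energy above the separated molecules at ωB97M-V/def2-TZVP//B3LYP-D3(BJ)/def2-SVP in the gas phase, came out 1.3 kcal/mol too large, which counts as a hit. The barrier in electronic energy above the separated molecules at ωB97M-V/def2-TZVP//B3LYP-D3(BJ)/def2-SVP in the gas phase of the methyl member lies 1.2 kcal/mol above that of the hydrogen member.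

What has to be known next is where each bond stands at the saddle point. By bond order is meant the Wiberg bond order in the IAO basis, at B3LYP-D3(BJ)/def2-SVP. On the position of the saddle point along the path, the transition state is early in both members.

The group stands on C8. How close has C3 come to it? C3-C8 at the transition state of the methyl member, 2.27 Å, is shorter than that bond at the transition state of the hydrogen member, 2.52 Å. And how far has that bond come in its order? The share of its change in bond order that C3-C8 has made at the transition state of the hydrogen member, 19%, is smaller than that at the transition state of the methyl member, 31%.

What of B4-O1, the other bond that forms? B4-O1 at the transition state of the hydrogen member, 1.65 Å, is longer than that bond at the transition state of the methyl member, 1.58 Å. In bond order, the share of its change in bond order that B4-O1 has made at the transition state of the methyl member, 53%, is larger than that at the transition state of the hydrogen member, 47%.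

And O5-B4, the bond that breaks? O5-B4 at the transition state of the methyl member, 1.53 Å, is longer than that bond at the transition state of the hydrogen member, 1.49 Å. Its progress needs checking too: the share of its change in bond order that O5-B4 has made at the transition state of the hydrogen member, 27%, and that at the transition state of the methyl member, 32%, are about the same.

Those are comparisons across the pair. What of the bonds inside one transition state? B4-O1 is further along than C3-C8 at the transition state of the hydrogen member, and B4-O1 is further along than O5-B4 at the transition state of the hydrogen member. For the other member, at the transition state of the methyl member, B4-O1 is further along than O5-B4, and O5-B4 and C3-C8 are about equally far along at the transition state of the methyl member.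

Where does the step end? The reaction energy in electronic energy between the separate, relaxed molecules of the two sides at ωB97M-V/def2-TZVP//B3LYP-D3(BJ)/def2-SVP in the gas phase for the methyl member, -26.6 kcal/mol, is higher than that for the hydrogen member, -31.8 kcal/mol.

Does the B4-O1 distance at the transition state go along with the barrier in this pair?

In this pair the lower barrier in electronic energy above the separated molecules at ωB97M-V/def2-TZVP//B3LYP-D3(BJ)/def2-SVP in the gas phase goes with the longer B4-O1 distance at the transition state.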